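`C[NH:4][NH:8][CH2:5][CH2:1]O`

Student: If I swap the hydroxy group on C1 for a methyl group, what happens to this fragmentation?

Tutor: Look at the two drawings side by side. The hydroxy member is `C[NH:4][NH:8][CH2:5][CH2:1]O>>C/[N:4]=[NH+:8]\[CH2-:5].O[CH3:1]`, and the methyl member is `C[NH:4][NH:8][CH2:5][CH2:1]C>>C/[N:4]=[NH+:8]\[CH2-:5].C[CH3:1]`. In both reactants a chain runs N4, N8, C5, C1, and N4 carries H4. Between reactant and products, the bond C1-C5 breaks, N4-H4 breaks, and C1-H4 forms. The five atoms C1, C5, N8, N4 and H4 make up the ring of the transition state. The group that varies sits directly on C1, an atom that gives up one bond and takes on another. The nitrogen fragment `[CH2-]/[NH+]=N\C` is common to both members; the second product is `CO` in one case and `CC` in the other.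

That leaves questions. How high is each barrier? How far has each bond at C1 come at the saddle point? What charge does C1 carry there? Where does each step finish in energy?

A word on conventions: unless something else is named, an energy here is an electronic energy at B3LYP-D3/TZVP in the gas phase, and a barrier is counted from the reactant as the data set optimised it on its own. The energies are the RGD1 data set's own, at B3LYP-D3/TZVP; the set assigned each saddle point to its reaction with a trained classifier and reports no path followed from any of them at a DFT level; bond orders and charges are ours, at B3LYP-D3(BJ)/def2-SVP on the data set's geometries. And for what comes afterwards, by bond order is meant the Wiberg bond order in the IAO basis, by charge the IAO charge, at B3LYP-D3(BJ)/def2-SVP on the data set's geometries.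

On the barriers, the calculation gives that the barrier in electronic energy at B3LYP-D3/TZVP in the gas phase (above the reactant as the data set optimised it on its own) of the hydroxy member and that of the methyl member lie 0.6 kcal/mol apart, which counts as about the same.

Now the transition states, bond by bond. The group stands on C1. The carbon-carbon bond at that atom comes up next: the calculation finds that the share of its change in bond order that C5-C1 has made at the transition state of the methyl member, 63%, and the share of its change in bond order that C1-C5 has made at the transition state of the hydroxy member, 66%, are about the same. For the new bond from C1 to hydrogen, the share of its change in bond order that C1-H4 has made at the transition state of the methyl member, 43%, and that at the transition state of the hydroxy member, 44%, are about the same. For the bond that gives up this hydrogen, the share of its change in bond order that N4-H4 has made at the transition state of the methyl member, 43%, and that at the transition state of the hydroxy member, 43%, are about the same. Within each member, the calculation finds that at the transition state of the hydroxy member, N4-H4 is less advanced than C1-C5, and at the transition state of the methyl member, N4-H4 is less advanced than C5-C1. As to position, the transition state is central in both members.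

What about the charges on the reacting atoms? At the substituted carbon, the charge on C1 at the transition state of the hydroxy member, -0.24 e, is more positive than that at the transition state of the methyl member, -0.43 e. At its former neighbour, the charge on C5 at the transition state of the methyl member, -0.20 e, and that at the transition state of the hydroxy member, -0.20 e, are about the same. On the hydrogen, the charge on H4 at the transition state of the methyl member, 0.17 e, and that at the transition state of the hydroxy member, 0.16 e, are about the same, and on the nitrogen it comes from, the charge on N4 at the transition state of the methyl member, -0.33 e, and that at the transition state of the hydroxy member, -0.34 e, are about the same.

There remains the product side, where the calculation gives that the reaction energy in electronic energy at B3LYP-D3/TZVP in the gas phase (between the molecules of the two sides, each as the data set optimised it on its own) for the hydroxy member, 30.1 kcal/mol, is higher than that for the methyl member, 26.0 kcal/mol.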